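Take `c1c([o:3]c([N+](=O)[O-])c1)[C:1](=[O:5])[NH:4][c:6]1c(C(F)(F)F)cc(-c2cnc3cc(OC)ccn23)cc1`, molecule A, and start at its methoxy end. The methoxy group sits on the pyridine ring of a fused ring system, and the imidazole ring of that system carries a benzene ring. Walk across the benzene ring to C6, which stands opposite the point of attachment and has a trifluoromethyl group on the neighbouring ring carbon. C6 holds N4, and N4 carries H4 and the carbonyl carbon C1. Besides O5, C1 holds a furan ring, attached at a carbon bonded to the ring oxygen O3, and a nitro group sits on the far side of that oxygen.

Now look at `c1(Cl)ccccc1[C@H]1[C:11](=C(NC(=N1)Nc1nc2ccccc2o1)C)[C:12]([NH:8][c:7]1ccccc1F)=[O:9]`, molecule B, and start at its methyl end. The methyl group sits on a dihydropyrimidine ring, whose neighbouring ring carbon C11 holds the carbonyl carbon C12. The ring carbon beyond C11 carries a chlorophenyl group, and across the ring an amino link leads out to a benzoxazole. C12 holds O9 and N8, and N8 carries H8 and C7 of a benzene ring with fluorine on the carbon beside C7.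

Each shows a turn around the bond from carbon to nitrogen in an N-aryl amide. At both axes a carbonyl carbon meets a nitrogen that carries a hydrogen and an aryl carbon, and in both that aryl ring has a substituent beside the nitrogen-bearing carbon. The origin of both energies and geometries is OrbMol v2, a neural network potential. The axes differ in their neighbours: C1 holds a furan carbon, with O3 beside it, and a trifluoromethyl group flanks C6, whereas C12 holds the ring alkene carbon C11, and fluorine flanks C7. These molecules differ in more than the groups beside the axis.

Begin with the furan amide. Counting starts at the first minimum, with gas-phase electronic energy. The path climbs to a barrier of 17.2 kcal/mol for molecule A. One starting conformer of each molecule was followed. In the starting form C6 of molecule A stands on the side of O5, and in the final form H4 does. At the top of the barrier C1-N4 of molecule A comes to 1.43 Å; it is 1.36 Å in the starting form and 1.36 Å in the final form. The distance H4···O3 of molecule A is 2.2 Å in the starting form, 3.3 Å at the top of the barrier and 3.8 Å in the final form. C6-N4 of molecule A turns as well on the way. The end of molecule A lies 4.2 kcal/mol above the start. The potential aims to copy ωB97M-V/def2-TZVPD.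

Turn now to the amide on the dihydropyrimidine ring. Its path crosses a saddle point 8.7 kcal/mol above the start for molecule B. C7 and H8 of molecule B trade places: C7 is on the side of O9 in the starting form, H8 in the final form. At the top of the barrier C12-N8 of molecule B comes to 1.46 Å; it is 1.38 Å in the starting form and 1.39 Å in the final form. Each molecule has one located transition state here, and more may exist. The group joined through C11-C12 of molecule B turns as well, and N8-C7 of molecule B turns as well on the way. The step of molecule B ends 2.8 kcal/mol above its start. The barrier of molecule A is 8.5 kcal/mol higher than that of molecule B.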